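What could the forecaster see, and what was hidden? Visible were the two drawn structures, `[CH2:1]=[CH:7]/[CH:5]=[CH:3]\[CH2:4]C1CCC1` and `C/C=C\C=C\C1CCC1`, the list of bonds that change, and the method to be used. Hidden was every number of the calculation.

The structures alone say this. H4 sits on C4, the saturated carbon that carries the cyclobutyl ring. H4-C4 breaks and H4-C1 forms, so the hydrogen ends on the terminal methylene carbon, which becomes a methyl group. In between, C4-C3 rises to a double bond and C3-C5 drops to a single bond. C5-C7 rises to a double bond and C7-C1 drops to a single bond.

The forecaster pictured a cyclic shift of the hydrogen across the diene in one event. It reasoned that the hydrogen would bridge the two carbon termini roughly midway. The two distances to the hydrogen were expected to stay close to one another. The forecaster thought that the step would run towards a diene with more alkyl groups on its double bonds, and it reasoned that this should leave the breaking bond stretched somewhat less than the forming bond is long. Its committed guess for the position of the transition state was central. For the barrier the forecaster reasoned from hydrogen shifts in simple dienes, which it thought to be high. It expected the secondary carbon to trim that value slightly. The four-membered ring was thought to be a spectator that should leave the barrier alone.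

What must be known to test this? To begin with, where is the hydrogen at the saddle point? On the forming side the optimised structure has H4-C1 at 1.45 Å at the transition state. Here the forecast of 1.46 Å for H4-C1 is 0.01 Å longer than the calculated value and counts as a hit. On the breaking side the same structure shows H4-C4 at 1.44 Å. For this distance, the forecast of 1.38 Å for H4-C4 is 0.06 Å shorter than the calculated value and counts as a hit.

Lengths are one measure; how far has each bond come in bond order? A convention is needed before that question can be put: charges are IAO charges and bond orders are Wiberg bond orders in the IAO basis, at B3LYP-D3(BJ)/def2-SVP. By that measure H4-C4 has covered 51% of the way to its product bond order at the transition state, and H4-C1 has covered 47% of the way to its product bond order. The carbon chain at the same point carries a bond order of 1.35 for C4-C3 and a bond order of 1.47 for C3-C5. Its other end has a bond order of 1.45 for C5-C7 and a bond order of 1.40 for C7-C1. As to where on the path this saddle point lies, the blind forecast that the transition state would be central holds: this is a central transition state.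

How high is it? An energy needs its terms stated: energies are given in free energy (low modes after Grimme, 1 M) at ωB97M-V/def2-TZVP//B3LYP-D3(BJ)/def2-SVP in the gas phase, unless something else is named, and a barrier is counted from the reactant at its lowest located minimum. The calculation finds a barrier in free energy (low modes after Grimme, 1 M) above the reactant at its lowest located minimum at ωB97M-V/def2-TZVP//B3LYP-D3(BJ)/def2-SVP in the gas phase that comes to 36.2 kcal/mol. The blind forecast of 36.0 kcal/mol for the barrier in free energy (low modes after Grimme, 1 M) above the reactant at its lowest located minimum at ωB97M-V/def2-TZVP//B3LYP-D3(BJ)/def2-SVP in the gas phase lies 0.2 kcal/mol under the calculated value and counts as a hit.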